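Which bonds change in this step, and what barrier does the step have?

Begin with the groups on the reacting atoms in `C[n:9]1[n:4][c:5](-c2ccc(Cl)cc2)[o:6][c:2]1=O>>C[N-:9][N+:4]#[C:5]c1ccc(Cl)cc1.O=[C:2]=[O:6]`. N9 carries a methyl group. C5 carries a para-chlorophenyl ring, joined to it through one aryl carbon, with the chlorine on the far side of that ring. C2 carries a carbonyl oxygen outside the ring. N4 and O6 carry no group at all. The step drawn here, read from left to right, is a loss of carbon dioxide from a 1,3,4-oxadiazol-2(3H)-one to a nitrile imine.

The reactant is a neutral molecule whose central ring has five members: two nitrogens, two carbons and one oxygen. Going round that ring, N9 is bonded to N4, N4 to C5, C5 to O6, O6 to C2, and C2 back to N9. The two nitrogens are neighbours, and O6 stands between the two ring carbons. The second product is carbon dioxide, and the first is an open chain.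

Two ring bonds break in this step: C5-O6 and N9-C2. These two bonds share no atom, and the ring therefore separates into two fragments. One fragment holds C2, O6 and the carbonyl oxygen. The other holds N9, N4 and C5 with their groups. In the first fragment, C2-O6 rises to a double bond, and C2 now bears two double bonds to oxygen. In the second, C5-N4 is drawn as a triple bond, N4 bears a positive formal charge, and N9, with its methyl group, bears a negative formal charge. C5 now has the aryl ring and N4 as its only neighbours.

Geometries from B3LYP-D3(BJ)/def2-SVP; on them electronic energies in the gas phase, barriers from the reactant at its lowest located minimum. Between B3LYP-D3(BJ)/def2-SVP and B3LYP-D3(BJ)/def2-TZVP this step's barrier moves by -2.9 kcal/mol: from 55.0 kcal/mol to 52.1 kcal/mol. Eight of ten of the 83 steps of its class computed alike show a move between -3.3 kcal/mol and -2.5 kcal/mol, with a median of -2.7 kcal/mol: this step lies inside that span. A next step of this class computed alike: its barrier at B3LYP-D3(BJ)/def2-SVP plus the class's median, give or take 0.6 kcal/mol, is what to expect at B3LYP-D3(BJ)/def2-TZVP: it held in eight of ten or more of these steps. For this step too the sum came within the allowance: 52.3 kcal/mol, 0.2 kcal/mol from its barrier at B3LYP-D3(BJ)/def2-TZVP; without the median added the miss is 2.9 kcal/mol; this step is one of the 83 steps counted. This step's barrier is better taken from ωB97M-V/def2-TZVP, which on the same geometries gives 61.2 kcal/mol.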